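A: How high is the barrier for this step?

B: Start with the drawing: `[Rh+2:1]<-1<-2<-3<-4([O:2]C(=[O:5])C(C)(C)C)(<-[n:6]5c(-c6nccc[cH:3]6)nc(cc5O)C)<-[cH]5[cH]4[cH]3[cH]2[cH-]15>>[Rh+2:1]<-1<-2<-3<-45(<-[cH]6[cH]1[cH-]4[cH]3[cH]62)(<-[O:2]=C(C(C)(C)C)[OH:5])<-[n:6]1c(-c2nccc[c:3]25)nc(cc1O)C`

A: Where do the numbers come from?

B: Energies and geometries were produced by a neural network potential named OrbMol v2.

A: What sits on the metal?

B: In the starting complex Rh1 bears cyclopentadienyl and pivalate. The pivalate holds Rh1 through O2, and its carbonyl oxygen O5 hangs free. N6 of a pyrimidine ring also lends electrons to Rh1. That ring carries a hydroxy group, a methyl group and a pyridine ring, and the pyridine ring bears C3 and H3. The drawing omits it, but at the start C3 is in contact with Rh1.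

A: What kind of step is it?

B: The step is a carbon-hydrogen cleavage at rhodium in which a bound carboxylate takes the hydrogen. By the drawing, Rh1-C3 and H3-O5 form, and C3-H3 breaks. At the finish a metallacycle runs through Rh1, N6 and C3, and the neutral acid stays on Rh1 through O2. This is a single step of the cycle, from a complex treated as formed.

A: Was there a forecast?

B: There was, and it saw the kind of step, the drawing and a short note on the start, and no number. The forecaster reasoned that the unsubstituted cyclopentadienyl ring and the positive charge left the metal electrophilic, that the pyrimidine nitrogen held it near C3, and that the existing contact had already paid much of the cost of bringing the arene up, all of which pointed to a modest barrier. It saw O5 of the singly bound pivalate well placed to take H3, with the bulky alkyl group making the carboxylate a good base and the pyridine nitrogen making C3-H3 fairly acidic, and it pictured a concerted, base-assisted cleavage. It counted the main cost as twisting the two linked rings into one plane and losing the initial contact geometry. For the product it set a strong metal-aryl bond, helped by chelation and the electron-poor ring, and a new oxygen-hydrogen bond against the exchange of an anionic oxygen hold on the metal for a weaker neutral one, and it judged that these nearly cancelled, with a slight downhill tilt. At the transition state it pictured a nearly formed metal-carbon bond and a shared hydrogen.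

A: And the calculation?

B: OrbMol v2 approximates ωB97M-V/def2-TZVPD, and a small network taught at that level on like steps corrected the electronic energies. The whole is a singly charged cation, taken without a counterion. The zero is the starting minimum, with gas-phase electronic energy. The calculation gives a 7.9 kcal/mol barrier. The barrier comes from one initial conformer. Opening the carboxylate chelate comes before this step and is not in the barrier. The guess for the barrier, 11.0 kcal/mol, turned out 3.1 kcal/mol too high. The step ends 13.5 kcal/mol below its start. That leaves 21.4 kcal/mol for the reverse step. The forecast of -3.0 kcal/mol for the end minus the start turned out 10.5 kcal/mol too high. Zero-point energy is missing from the electronic energies, and a hydrogen moves in this step.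

A: What do the atoms do along the way?

B: Rh1-C3 goes from 2.50 Å through 2.21 Å at the top to 2.03 Å. The guess for Rh1-C3 at the saddle point, 2.14 Å, ended up 0.07 Å too short. At the outset C3-H3 is 1.08 Å, at the top 1.27 Å. On C3-H3 at the saddle the forecaster said 1.36 Å, which is 0.09 Å too long. H3-O5 is 1.40 Å at the top and 0.98 Å at the finish. Rh1-O2 moves from 2.02 Å at the outset to 2.06 Å at the top and to 2.14 Å at the finish. At the top the angle C3-H3-O5 comes to 164°. The angle O2-Rh1-C3 is 101° at the top. The angle N6-Rh1-C3 is 77° at the top and 79° at the finish.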